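A: Start from the structures as drawn: `C[C@@H:1]1[CH:8]=[C:7](C(=O)C(F)(F)F)[CH2:4][N:5]=[N:9]1>>C/[CH:1]=[CH:8]/[C:7](C(=O)C(F)(F)F)=[CH2:4].[N:5]#[N:9]`. The forecaster thought at once of the strong triple bond in free dinitrogen and of the conjugated diene left behind. It reasoned that so strong a pull toward the products would put the transition state close to the reactant.

B: As drawn, from left to right, this step is a retro-Diels-Alder loss of dinitrogen from a 3,6-dihydropyridazine to a diene. What stands in the ring, atom by atom?

A: The ring of the reactant has six atoms. C1 carries the methyl group, C7 carries the trifluoroacetyl group, and C4 is a methylene end. C1-N9 and C4-N5 break. C1-C8 and C7-C4 each rise to a double bond and N5-N9 rises to a triple bond, while C8-C7 drops to a single bond.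

B: Close to the reactant in what sense?

A: The forecaster pictured an early position. Both carbon-nitrogen bonds should be stretched there, yet the ring should keep much of its shape.

B: Would the two bonds be stretched alike?

A: The forecaster judged them unequal. It reasoned that the methyl group on C1 would weaken C1-N9 and help its breaking, so that bond should be the longer of the two. Conjugation of the new C7-C4 double bond with the carbonyl should help at C4, but the forecaster thought that effect the weaker one.

B: And the height of the climb?

A: The forecaster judged that the trifluoroacetyl group should slightly lower the energy of the diene and should not raise the barrier much. It guessed a figure for the barrier from the structures alone.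

B: Then let us turn to the calculation. What is the energy convention, and what is the height?

A: Unless something else is named, an energy here is an electronic energy at ωB97M-V/def2-TZVP on geometries from B3LYP-D3(BJ)/def2-SVP in the gas phase, and a barrier is counted from the reactant at its lowest located minimum. For this step the calculation arrives at a barrier of 11.6 kcal/mol in electronic energy above the reactant at its lowest located minimum at ωB97M-V/def2-TZVP//B3LYP-D3(BJ)/def2-SVP in the gas phase. The blind forecast of 27.0 kcal/mol for the barrier in electronic energy above the reactant at its lowest located minimum at ωB97M-V/def2-TZVP//B3LYP-D3(BJ)/def2-SVP in the gas phase lies 15.4 kcal/mol over the calculated value.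

B: What about the energy of the whole step?

A: Between the two ends stands a reaction energy of -31.9 kcal/mol in electronic energy between the separate, relaxed molecules of the two sides at ωB97M-V/def2-TZVP//B3LYP-D3(BJ)/def2-SVP in the gas phase.

B: Now the geometry, one bond at a time. What happens at C1-N9?

A: The optimised structures have C1-N9 at 1.53 Å at the reactant end of the path and C1-N9 at 1.98 Å at the transition state. The forecast of 2.25 Å for C1-N9 is 0.27 Å longer than the calculated value.

B: And C4-N5?

A: Here the computed geometries show C4-N5 at 1.50 Å at the reactant end of the path and C4-N5 at 1.67 Å at the transition state. The forecast of 2.10 Å for C4-N5 is 0.43 Å longer than the calculated value.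

B: Set the two side by side for me.

A: C1-N9 at the transition state, 1.98 Å, is longer than C4-N5, 1.67 Å.

B: And the look of the transition state?

A: The bond orders are of Wiberg's kind, in the IAO basis and the charges are IAO charges, at B3LYP-D3(BJ)/def2-SVP. The path runs in one stage. The breaking bonds stand with a C1-N9 bond order of 0.48 at the transition state and a C4-N5 bond order of 0.71. Around the carbon chain the same structure has a C1-C8 bond order of 1.34, a C7-C4 bond order of 1.16 and a C8-C7 bond order of 1.46. Between the nitrogens there is an N5-N9 bond order of 2.35.

B: Do the charges on the nitrogens move?

A: The first nitrogen goes from N5 with a charge of -0.08 e at the reactant end of the path to N5 with a charge of -0.02 e at the transition state. Its neighbour goes from N9 with a charge of -0.09 e at the reactant end of the path to N9 with a charge of -0.06 e at the transition state.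

B: And on the two carbons that let go of them?

A: One pair is C1 with a charge of -0.04 e at the reactant end of the path and C1 with a charge of -0.07 e at the transition state. The other is C4 with a charge of -0.19 e at the reactant end of the path and C4 with a charge of -0.18 e at the transition state.

B: How far along are the breaking bonds?

A: C1-N9 has made 47% of its change in bond order. C4-N5 has made 26% of its change in bond order. On average the two breaking bonds stand at 37% of their change in bond order. The blind forecast that the transition state would be early holds: the saddle point is early.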